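How far is the barrier of this step corrected from one kind of energy to the other, and what margin do I keep for a further step of its class?

Let us start from the drawing and the groups on its reacting atoms: `CO[C:8](=[O:6])[CH-:3][N+:1]#[C:9]c1cccc(C(F)(F)F)c1>>CO[c:8]1[o:6][c:9](-c2cccc(C(F)(F)F)c2)[n:1][cH:3]1`. As drawn, from left to right, this step is a ring closure of a C-acyl nitrile ylide to an oxazole.

On the left stands one open-chain molecule with two formal charges side by side. C3 carries the negative charge and one hydrogen, and it is bonded to N1, which carries the positive charge. N1 is joined to C9 by a triple bond. C9 has one further substituent, a phenyl ring with a trifluoromethyl group in the meta position. On its other side C3 is bonded to C8, the carbonyl carbon of a methyl ester: C8 holds the methoxy group and, by a double bond, O6. The atoms C9, N1, C3, C8 and O6 make up an open chain, with C9 at one end and O6 at the other.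

C9-O6 forms, and this one new bond closes the ring. Within the ring, C9-N1 drops to a double bond, C8-O6 drops to a single bond, and C3-C8 rises to a double bond. The product is a neutral five-membered ring of one oxygen, one nitrogen and three carbons. C9 now bears the phenyl ring, with O6 and N1 as its ring neighbours, while C8 bears the methoxy group and C3 a hydrogen.

In this class one molecule passes through the saddle point; its barriers here are measured from the reactant at its lowest located minimum, at B3LYP-D3(BJ)/def2-SVP, on that level's own geometries and harmonic frequencies, the gas ideal at 1 atm, 298.15 K. Three terms lead from the electronic barrier to the free energy of activation: zero-point energy, thermal enthalpy, and minus the temperature times the entropy, each as a change. A correction of +1.0 kcal/mol leads from this step's barrier of 6.3 kcal/mol in electronic energy to 7.3 kcal/mol in free energy. The entropy term alone comes to +1.8 kcal/mol: a single molecule keeps its translation and nearly all its rotation on the way to the saddle point. A median correction of +0.9 kcal/mol comes from 54 counted steps of the class; the range 0.0 kcal/mol to +1.6 kcal/mol covers four of five; the step told here lies inside that range. For a further step of the class: its electronic barrier plus 0.9 kcal/mol, margin 0.9 kcal/mol: enough in at least four of five counted steps. Checked on this step itself: 7.2 kcal/mol from the rule, 7.3 kcal/mol from the calculation, a distance of 0.1 kcal/mol, inside the margin.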